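One bond has to be made and none has to be broken in `C[C:1](=[CH2:3])[CH-:5][N+:9](c1ccco1)=[CH2:2]>>C[C:1]1=[CH:5][N:9](c2ccco2)[CH2:2][CH2:3]1`. The reactant is an open chain of five atoms, C2, N9, C5, C1 and C3, and it carries two formal charges of opposite sign. N9 holds the positive charge and is joined by a double bond to C2, a methylene end. Its other two neighbours are C5 and a furan ring, attached through the ring carbon next to the oxygen. C5 holds the negative charge and bears one hydrogen. Its neighbour C1 bears a methyl group and is joined by a double bond to C3, the second methylene end. The two methylene ends meet: C2-C3 forms and closes a five-membered ring. In the same step N9-C2 drops to a single bond, C1-C3 drops to a single bond, and C5-C1 rises to a double bond. In the product both formal charges are gone: N9 is a neutral ring nitrogen, and C2 and C3 are two adjacent methylene groups.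

49 reactions that we have computed ourselves make up a card (a summary in numbers, counted over reactions of one class) of this reaction's class: each is, as drawn, a 1,5-electrocyclisation of a C-vinyl azomethine ylide; they all start from an N-methyl azomethine ylide with a CH2 end and a 1-substituted vinyl group on its other carbon, or an azomethine ylide with a CH2 end and a prop-1-en-2-yl group on its other carbon and a carbon group on nitrogen. At ωB97M-V/def2-TZVP//B3LYP-D3(BJ)/def2-SVP in the gas phase, all energies are electronic; a barrier counts from the minimum at the reactant end of the path. The card's median barrier is 8.8 kcal/mol, and eight of ten of its barriers lie between 7.5 kcal/mol and 10.5 kcal/mol. The card's test on itself: each member is left out in turn and given the median of the others; the mean absolute error is 1.0 kcal/mol, and 88% of the estimates lie within two kcal/mol. This reaction's own estimate, made without it, is 8.8 kcal/mol. Computed, this reaction's barrier comes to 6.3 kcal/mol. This barrier lies under the lower end of the span in which eight of ten of the card's barriers lie. Estimate and calculation lie 2.5 kcal/mol apart, the estimate too high; on the mean the card errs by 1.0 kcal/mol, so this miss is the larger. At the saddle point, C2-C3: between 2.43 Å and 2.54 Å in eight of ten of the card's reactions, 2.50 Å by the card's estimate, 2.54 Å in the calculation.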